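`C[C:9]#[N+:3][S-:7].C1CC[C:2](=[O:5])C1>>C[C:9]1=[N:3][S:7][C:2]2(CCCC2)[O:5]1`

`N#CC[C:9]#[N+:3][S-:7].C1CC[C:2](=[O:5])C1>>N#CC[C:9]1=[N:3][S:7][C:2]2(CCCC2)[O:5]1`

The two reactions shown share their class: either one, taken from left to right as drawn, is a 1,3-dipolar cycloaddition of a nitrile sulfide to a carbonyl group.

The one change between the two structures is the group on C9: a methyl group in the methyl member, a cyanomethyl group in the cyanomethyl member. That group stands directly on an atom whose bonds change, on both sides of each reaction, and in the cyanomethyl member its cyano group is attached through a methylene carbon, one atom removed from C9. The left-hand side of each reaction holds two molecules. One is the nitrile sulfide, an open chain of C9, N3 and S7 with a formal positive charge on N3 and a formal negative charge on S7. The other is cyclopentanone, with O5 double-bonded to the ring atom C2. The right-hand side of each reaction is one uncharged molecule with a new five-membered ring. That ring runs through C9, N3, S7, C2 and O5 and shares C2 with the carbocycle of the ketone. Two bonds form, C9-O5 and S7-C2. C9-N3 is triple on the left and double on the right. O5-C2 drops to a single bond. On the right-hand side, the varied group stands on a ring atom bonded to N3 and O5.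

In the solvent model no structure is relaxed again: reactants and products stand as optimised in the gas phase; neither the kind of energy nor the level changes: each number is an electronic reaction energy at B3LYP-D3(BJ)/def2-SVP; both reaction energies are defined alike: the difference between the separate, relaxed molecules of the two sides, with the left-hand side subtracted; two reaction energies within 1.0 kcal/mol of each other are too close to call; otherwise the more negative one is named as the lower.

For the reaction energy in the gas phase the calculation returns -30.0 kcal/mol for the methyl member and -36.1 kcal/mol for the cyanomethyl member: a difference of 6.1 kcal/mol, and the cyanomethyl member lies lower.

The methyl member has a reaction energy of -23.5 kcal/mol in a conductor-like polarizable continuum model of acetonitrile, the cyanomethyl member one of -30.2 kcal/mol: the cyanomethyl member is lower in reaction energy by 6.7 kcal/mol.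

The difference, the cyanomethyl member's reaction energy less the methyl member's, is itself a reaction energy: that of a formal exchange, the cyanomethyl member's reaction run forwards and the methyl member's run backwards.

From the gas phase to the conductor-like model of acetonitrile, +6.5 kcal/mol is the shift of the methyl member's reaction energy and +5.9 kcal/mol that of the cyanomethyl member's; the difference reads -6.1 kcal/mol in the gas phase and -6.7 kcal/mol in the conductor-like model of acetonitrile and so changes by 0.6 kcal/mol.

The count for this class covers 38 pairs built from 36 reactions: the median sizes are 4.8 kcal/mol for the shift of a reaction energy and 1.6 kcal/mol for the change of a difference; in eight pairs out of ten the change stays at 2.8 kcal/mol or less; ranking is possible in the gas phase for 31 pairs: in the conductor-like model of acetonitrile the ranking comes out the same in 29, opposite in 1, too close to call in 1; the pairs counted for the class include this pair.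

Looking ahead to the next pair of this class, the difference in the gas phase is kept as the estimate in the conductor-like model of acetonitrile, with 2.8 kcal/mol either way covering eight cases out of ten; the lower member stays the lower in 29 of 31 pairs that can be ranked; single reaction energies are shifted at least twice as much, 4.8 kcal/mol against 1.6 kcal/mol in the median; the accuracy of the continuum model is not what these counts test.

In this pair the difference changes by 0.6 kcal/mol, within the rule's 2.8 kcal/mol; the ranking is the same both times: the cyanomethyl member lies lower in the gas phase and in the conductor-like model of acetonitrile.

How often such an estimate holds was counted on some computed cases of the class; for further cases it may hold less often.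

On the same geometries the more reliable ωB97M-V/def2-TZVP gives gas-phase reaction energies of -36.9 kcal/mol for the methyl member and -43.9 kcal/mol for the cyanomethyl member.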